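Student: What happens, bond by bond, in `CS(=O)(=O)[N:7]=[N+:8]=[N-:5].CS[C:3]#[C:1]C>>CS[c:3]1[n:5][n:8][n:7](S(C)(=O)=O)[c:1]1C`?

Tutor: Start with the bonds. Two bonds form, N7-C1 and N5-C3, and the drawing shows none that breaks. The step drawn here, read from left to right, is a 1,3-dipolar cycloaddition of an azide to an alkyne. Partner A is `CS(=O)(=O)[N:7]=[N+:8]=[N-:5]`, which bears N5, N7 and N8, and partner B is `C[C:1]#[C:3]SC`, which bears C1 and C3.

Now look at what sits on the reacting atoms. In partner A, N7 carries the methanesulfonyl group, N8 stands in the middle of the chain, and N5 is the terminal atom, with no substituent. In partner B, C1 carries a methyl group and C3 carries the methylthio group. The product is drawn with a five-membered ring.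

So the drawing leaves several questions open, and we can take them one at a time. How far apart are the atoms that have to bond when the system reaches the transition state? How much bonding has appeared by then? Which partner gives electrons? What does each partner pay to reach that shape? How high is the climb, and where does the step end?

Take the distances. The optimised structure has lengths of 2.27 Å for N7-C1 and 2.19 Å for N5-C3 at the transition state. For scale, the ring at the other end of the path has an N7-C1 distance of 1.37 Å at the product end of the path and an N5-C3 distance of 1.37 Å.

Now the bonding itself: charges are IAO charges and bond orders are Wiberg bond orders in the IAO basis, at B3LYP-D3(BJ)/def2-SVP. The calculation finds an N7-C1 bond order of 0.22 at the transition state and an N5-C3 bond order of 0.30. Put as progress, N7-C1 stands at 18% of its change in bond order, and N5-C3 stands at 23% of its change in bond order. Inside the partners, the old multiple bonds show an N8-N5 bond order of 2.16 and a C1-C3 bond order of 2.38.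

Where does this place the transition state on the path? The transition state is early, and the path has a single stage.

Which way do the electrons go at this point? Partner B has given up 0.09 e of charge at the transition state, and partner A has taken up 0.09 e of charge at the transition state.

Now we can turn to the energies. Here the level is B3LYP-D3(BJ)/def2-TZVP//B3LYP-D3(BJ)/def2-SVP in the gas phase, energies are told in electronic energy and a barrier is measured from the complex of the two partners, save where something else is named.

How high is the climb? The computed step has a barrier of 24.9 kcal/mol in electronic energy above the complex of the two partners at B3LYP-D3(BJ)/def2-TZVP//B3LYP-D3(BJ)/def2-SVP in the gas phase.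

What does reaching that shape cost each partner? The electronic distortion energy of partner B at B3LYP-D3(BJ)/def2-SVP in the gas phase, 10.9 kcal/mol, is smaller than that of partner A, 20.3 kcal/mol. Against that cost stands an electronic interaction energy of -17.5 kcal/mol between the two distorted partners at the transition state at B3LYP-D3(BJ)/def2-SVP in the gas phase.

Where does the step end, once the ring is closed? The path finishes with a reaction energy that comes to -50.0 kcal/mol in electronic energy between the minima at the two ends of the path at B3LYP-D3(BJ)/def2-TZVP//B3LYP-D3(BJ)/def2-SVP in the gas phase.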